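In the nitrile oxide `Clc1ccccc1[C:1]#[N+:4][O-:9]`, C1 carries an aryl ring with a chlorine next to the point of attachment, and the chain runs on from C1 through N4, formally positive, to O9, formally negative. In the alkyne `COC(=O)[C:7]#[C:2]C(F)(F)F`, C7 bears the methyl ester group and C2 bears the trifluoromethyl group.

What must happen to reach `COC(=O)[c:7]1[c:1](-c2ccccc2Cl)[n:4][o:9][c:2]1C(F)(F)F`? C1-C7 forms and O9-C2 forms, so a ring closes. At the transition state the reacting atoms make a ring of five.

How high would one place the climb from the structures alone? The forecaster reasoned that both ends of the alkyne are activated and that the dipole is small and linear. It reasoned that the contact of the ester with the chloroaryl group should keep the barrier from vanishing. For the reaction energy the forecaster argued that two pi bonds would be traded for two sigma bonds and that a high-energy dipole would be consumed. A release greater than with an alkene was expected.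

To put numbers on this a convention is needed: the level is ωB97M-V/def2-TZVP//B3LYP-D3(BJ)/def2-SVP in the gas phase and the energies are given in electronic energy, unless something else is named; a barrier is counted from the separated molecules. The calculation finds a 6.9 kcal/mol barrier in electronic energy above the separated molecules at ωB97M-V/def2-TZVP//B3LYP-D3(BJ)/def2-SVP in the gas phase. Concerning this height, the blind forecast of 11.0 kcal/mol for the barrier in electronic energy above the separated molecules at ωB97M-V/def2-TZVP//B3LYP-D3(BJ)/def2-SVP in the gas phase lies 4.1 kcal/mol over the calculated value. The product side comes with a reaction energy of -88.6 kcal/mol in electronic energy between the separate, relaxed molecules of the two sides at ωB97M-V/def2-TZVP//B3LYP-D3(BJ)/def2-SVP in the gas phase. The blind forecast of -72.0 kcal/mol for the reaction energy in electronic energy between the separate, relaxed molecules of the two sides at ωB97M-V/def2-TZVP//B3LYP-D3(BJ)/def2-SVP in the gas phase lies 16.6 kcal/mol over the calculated value.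

What does the kind of energy do to the same saddle point? With vibrations included at their zero point, going from electronic energy to electronic energy with zero-point energy at B3LYP-D3(BJ)/def2-SVP in the gas phase moves the barrier, counted from the separated molecules, by 0.4 kcal/mol, which counts as about the same. The next kind yields a 7.1 kcal/mol barrier in enthalpy above the separated molecules at ωB97M-V/def2-TZVP//B3LYP-D3(BJ)/def2-SVP in the gas phase. For the free energy, going from electronic energy to free energy (harmonic, 1 atm) at B3LYP-D3(BJ)/def2-SVP in the gas phase raises the barrier, counted from the separated molecules, by 15.1 kcal/mol, and the result is a 22.0 kcal/mol barrier in free energy (harmonic, 1 atm) above the separated molecules at ωB97M-V/def2-TZVP//B3LYP-D3(BJ)/def2-SVP in the gas phase.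

How are soft vibrations handled? In the treatment after Grimme each vibration's entropy lies between that of a harmonic oscillator and that of a free rotor, closer to the rotor the softer the vibration, while zero-point energy and enthalpy stay harmonic. This treatment leads to a 22.6 kcal/mol barrier in free energy (low modes after Grimme, 1 atm) above the separated molecules at ωB97M-V/def2-TZVP//B3LYP-D3(BJ)/def2-SVP in the gas phase.

Which standard state is meant? The harmonic value then stands as a 20.1 kcal/mol barrier in free energy (harmonic, 1 M) above the separated molecules at ωB97M-V/def2-TZVP//B3LYP-D3(BJ)/def2-SVP in the gas phase, and the treatment after Grimme has a 20.7 kcal/mol barrier in free energy (low modes after Grimme, 1 M) above the separated molecules at ωB97M-V/def2-TZVP//B3LYP-D3(BJ)/def2-SVP in the gas phase.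

What do other levels say of the same geometries? Side by side, on the geometries optimised at B3LYP-D3(BJ)/def2-SVP, the saddle point's and those of the minima on both sides, the barrier in electronic energy above the separated molecules in the gas phase comes to 3.6 kcal/mol at B3LYP-D3(BJ)/def2-SVP, 7.8 kcal/mol at M06-2X/6-311+G(d,p), 10.7 kcal/mol at M06-2X/def2-TZVP, 8.7 kcal/mol at ωB97X-D/6-311+G(d,p) and 6.9 kcal/mol at ωB97M-V/def2-TZVP. Against the geometry's own level, going from B3LYP-D3(BJ)/def2-SVP to M06-2X/def2-TZVP//B3LYP-D3(BJ)/def2-SVP, in electronic energy in the gas phase, raises the barrier, counted from the separated molecules, by 7.0 kcal/mol.

What does a surrounding medium change? For acetonitrile, going from the gas phase to the SMD (solvation model based on density) continuum model of acetonitrile at B3LYP-D3(BJ)/def2-SVP, in electronic energy, moves the barrier, counted from the separated molecules, by 0.7 kcal/mol, which counts as about the same. For toluene, going from the gas phase to the SMD (solvation model based on density) continuum model of toluene at B3LYP-D3(BJ)/def2-SVP, in electronic energy, raises the barrier, counted from the separated molecules, by 1.6 kcal/mol.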